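Let's begin with the bonds that have to be made and broken, and for that you need the step in front of you: `COC(=O)[C:6]1=[C:4](C(=O)OC)[N:9](C)[C:7](=[O:2])[C:5]1=[O:3]>>COC(=O)[C:6](/[C:4](C(=O)OC)=[N:9]/C)=[C:5]=[O:3].[C-:7]#[O+:2]`. Which bonds go? N9-C7 breaks and C7-C5 breaks, and no bond forms. Look at the left side: C4, C6, C5, C7 and N9 make a five-membered ring, with an ester group on C4, another on C6 and a methyl group on N9, while O2 is double-bonded to C7 and O3 to C5. Once both bonds are gone, the ring is open and C7 leaves with O2 as carbon monoxide. As drawn, from left to right, this step is a loss of carbon monoxide from a pyrrole-2,3-dione to an imidoylketene.

What has to change in the chain that stays behind? N9-C4 rises to a double bond, C5-C6 rises to a double bond, and C6-C4 drops to a single bond, while in the departing carbon monoxide C7-O2 rises to a triple bond.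

All of that you can read from the drawing. The cost is another matter. How high is the saddle point between these two sides, what does the reaction energy come to, and how far do these numbers differ from one level to the next?

The saddle point and the minima on both sides were optimised at B3LYP-D3(BJ)/def2-SVP, in the gas phase, and each further level is a single point on those structures. One convention for all that comes: barriers are counted from the reactant at its lowest located minimum; unless something else is named they are given in electronic energy, in the gas phase, at B3LYP-D3(BJ)/def2-SVP.

So what does the geometry's own level give? The calculation arrives at a 42.5 kcal/mol barrier in electronic energy above the reactant at its lowest located minimum at B3LYP-D3(BJ)/def2-SVP in the gas phase. And the two sides of the step? Between them stands a reaction energy of 37.0 kcal/mol in electronic energy between the separate, relaxed molecules of the two sides at B3LYP-D3(BJ)/def2-SVP in the gas phase.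

Now keep the structures and take the energies anew. For the saddle point you get a 40.7 kcal/mol barrier in electronic energy above the reactant at its lowest located minimum at B3LYP/6-31G(d)//B3LYP-D3(BJ)/def2-SVP in the gas phase. For the two sides you get a reaction energy of 31.1 kcal/mol in electronic energy between the separate, relaxed molecules of the two sides at B3LYP/6-31G(d)//B3LYP-D3(BJ)/def2-SVP in the gas phase. What is the shift in the barrier? In electronic energy in the gas phase, the change from B3LYP-D3(BJ)/def2-SVP to B3LYP/6-31G(d)//B3LYP-D3(BJ)/def2-SVP lowers the barrier, counted from the reactant at its lowest located minimum, by 1.8 kcal/mol.

On to the third level, with the structures still the same. Here the saddle point comes out with a 39.3 kcal/mol barrier in electronic energy above the reactant at its lowest located minimum at M06-2X/def2-TZVP//B3LYP-D3(BJ)/def2-SVP in the gas phase. The two sides stand apart by a reaction energy of 25.8 kcal/mol in electronic energy between the separate, relaxed molecules of the two sides at M06-2X/def2-TZVP//B3LYP-D3(BJ)/def2-SVP in the gas phase. And the shift this time? In electronic energy in the gas phase, the change from B3LYP-D3(BJ)/def2-SVP to M06-2X/def2-TZVP//B3LYP-D3(BJ)/def2-SVP lowers the barrier, counted from the reactant at its lowest located minimum, by 3.3 kcal/mol.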